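Student: If I heat this dienol, how does the ring closure to the cyclobutene run, and how high is the hill?

Start with what the drawing shows. The reactant `C/[CH:3]=[CH:5]/[CH:8]=[CH:4]/O` is an open chain of four reacting carbons, C3, C5, C8 and C4. C3 at one end carries a methyl group, and C4 at the other end carries a hydroxy group. The inner atoms C5 and C8 carry only hydrogen. The product `C[CH:3]1[CH:4](O)[CH:8]=[CH:5]1` has a ring of four carbons. To get there, C4-C3 forms as a new single bond between the chain ends. C4-C8 drops to a single bond, and C5-C3 drops to a single bond as well. C8-C5 rises to a double bond. Nothing breaks.

What would one say from the structures alone? A forecaster reasoned that two conjugated double bonds in an open chain are traded for one double bond inside a small ring, so the product should lie above the reactant. It reasoned that the hydroxy group stabilises the open chain through conjugation, and that this should add to the cost of closing. The forecaster thought of the barrier as the cost of the reverse opening with the energy of reaction set on top. The forecaster concluded that a closure of this kind should have a late transition state. The making of the new bond and the shift of the double bonds would go on in a single stage, to the forecaster.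

Now walk along the computed path. Two conventions are needed: barriers are counted from the minimum at the reactant end of the path; unless something else is named they are given in electronic energy, in the gas phase, at B3LYP-D3(BJ)/def2-SVP; and by bond order is meant the Wiberg bond order in the IAO basis.

Look at the two chain ends where the stretch opens: 1% into the stretch of the path in which the bonds change, the electronic energy at B3LYP-D3(BJ)/def2-SVP in the gas phase stands at 21.5 kcal/mol above the minimum at the reactant end of the path; C4-C3 is 2.55 Å long (bond order 0.13).

Next, keep your eye on the same pair of atoms and go to the other end of the stretch. There, 99% into that stretch the energy stands at 21.9 kcal/mol; C4-C3 is 1.69 Å long (bond order 0.89).

Where between these two points is the top? In the calculation, the transition state lies at 54% of the stretch of the path in which the bonds change. On that position, the blind forecast that the transition state would be late does not hold: judged by how far the bond changes have come, the transition state is central.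

How do the four bonds share the way? The forecast that the path would run in one stage holds: along the path the bonds change in one stage.

That leaves your question on the height of the hill. The climb to the saddle point comes out as a barrier of 37.9 kcal/mol in electronic energy above the minimum at the reactant end of the path at B3LYP-D3(BJ)/def2-SVP in the gas phase. A single-point energy on the same geometries yields a barrier of 37.2 kcal/mol in electronic energy above the minimum at the reactant end of the path at ωB97M-V/def2-TZVP//B3LYP-D3(BJ)/def2-SVP in the gas phase. As for the height, the blind forecast of 41.0 kcal/mol for the barrier in electronic energy above the minimum at the reactant end of the path at B3LYP-D3(BJ)/def2-SVP in the gas phase came out 3.1 kcal/mol too high.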